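The ring `c1[cH:3][n:8][n:9][cH:4]n1` has six atoms, three of them nitrogen. In it C4 stands between N9 and a second, unlabelled ring nitrogen, while C3 is bonded to N8 and to a ring carbon. N8 and N9 are bonded to each other, and C3 and C4 each bear a hydrogen. In the alkyne `[CH:6]#[C:1]C[Si](C)(C)C`, C1 carries a trimethylsilylmethyl group and C6 carries a hydrogen.

The whole change as drawn is `c1n[cH:4][n:9][n:8][cH:3]1.C[Si](C)(C)C[C:1]#[CH:6]>>C[Si](C)(C)C[c:1]1[cH:3]cn[cH:4][cH:6]1.[N:8]#[N:9]`. C3-C1 and C4-C6 form, and C3-N8 and N9-C4 break. N8 and N9 leave as dinitrogen, `N#N`. The ring of `C[Si](C)(C)C[c:1]1[cH:3]cn[cH:4][cH:6]1` has six atoms, one of them nitrogen. The trimethylsilylmethyl group stays on C1.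

The forecaster reasoned that the trimethylsilylmethyl group would activate the alkyne only weakly. It expected a poor nucleophile and a barrier to match. The forecaster pictured a path in two stages through a single saddle point, with carbon-carbon bonding first and loss of dinitrogen second. The transition state was thought to lie roughly midway between the separated partners and the bicyclic arrangement, so it should be central. The forecaster expected N9-C4 to give way before C3-N8 because the adjacent nitrogen should already weaken N9-C4.

As drawn, from left to right, this step is a Diels-Alder reaction of a triazine or pyridazine with an alkyne in which dinitrogen leaves in the same kinetic step.

From the saddle point the path followed at this level leads down to the aromatic ring and N2 and passes the bicyclic adduct's geometry without stopping at a minimum.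

The level is B3LYP-D3(BJ)/def2-SVP in the gas phase and the energies are given in electronic energy, unless something else is named; a barrier is counted from the complex of the two partners. By bond order is meant the Wiberg bond order in the IAO basis. The atoms to watch are C3 and C4. 1% into the stretch of the path in which the bonds change, the electronic energy at B3LYP-D3(BJ)/def2-SVP in the gas phase stands at 17.2 kcal/mol above the complex of the two partners; C3-C1 is 2.59 Å long (bond order 0.07), C4-C6 is 2.44 Å long (0.10), C3-N8 is 1.34 Å long (1.44), N9-C4 is 1.35 Å long (1.39).

Where does the transition state lie? The transition state comes at 18% of the stretch of the path in which the bonds change. The blind forecast that the transition state would be central does not hold: the four forming and breaking bonds have made 20% of their change in bond order at the transition state, on average: by that measure (under 40% early, over 60% late) it is early; where it lies on the way, in per cent of the stretch, is another measure.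

How high is the climb? The calculation gives a barrier of 28.9 kcal/mol in electronic energy above the complex of the two partners at ωB97M-V/def2-TZVP//B3LYP-D3(BJ)/def2-SVP in the gas phase. Beside it stands a barrier of 26.4 kcal/mol in electronic energy above the complex of the two partners at B3LYP-D3(BJ)/def2-SVP in the gas phase. The blind forecast of 30.0 kcal/mol for the barrier in electronic energy above the complex of the two partners at B3LYP-D3(BJ)/def2-SVP in the gas phase came out 3.6 kcal/mol too high.

In what sequence do the bonds change? Along the path C3-N8 lags behind C3-C1, and along the path N9-C4 lags behind C4-C6. Now the two ring bonds that break. C3-N8 is half changed at 65% of the stretch of the path in which the bonds change, and N9-C4 is half changed at 66% of that stretch. The blind forecast that N9-C4 would change before C3-N8 along the path does not hold: along the path C3-N8 and N9-C4 change together.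

As for the shape of the path, the forecast that the path would run in two stages holds: the path runs in two stages through a single transition state, with no minimum between them.

The bonds at C3 and C4 come up once more. 100% into the stretch of the path in which the bonds change, the electronic energy at B3LYP-D3(BJ)/def2-SVP in the gas phase stands at 67.1 kcal/mol below the complex of the two partners; C3-C1 is 1.41 Å long (bond order 1.33), C4-C6 is 1.41 Å long (1.36), C3-N8 is 2.33 Å long (0.09), N9-C4 is 2.31 Å long (0.09).

The point at 100% of that stretch is not the path's end: its energy stands 28.0 kcal/mol above the minimum at the product end of the path. The path has a reaction energy of -95.1 kcal/mol in electronic energy between the minima at the two ends of the path at B3LYP-D3(BJ)/def2-SVP in the gas phase.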